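`C[C@H:3](c1c(F)c(F)c(F)c(F)c1F)[OH:8].C1C[C:1](=[O:2])C1>>C[C:3](c1c(F)c(F)c(F)c(F)c1F)=[O:8].C1C[CH:1]([OH:2])C1`

`C[C@H:3](c1ccoc1)[OH:8].C1C[C:1](=[O:2])C1>>C[C:3](c1ccoc1)=[O:8].C1C[CH:1]([OH:2])C1`

The two reactions shown share their class: either one, taken from left to right as drawn, is an uncatalysed transfer of two hydrogens from an alcohol to a carbonyl group.

The one change: the group on C3 is a pentafluorophenyl ring in the pentafluorophenyl member and a 3-furyl ring in the 3-furyl member. Left-hand side of each: a secondary alcohol plus cyclobutanone. In the alcohol, C3 carries a methyl group, the varied ring, H3 and O8, and O8 carries H8. In cyclobutanone, C1 is the carbonyl carbon of the four-membered ring, double-bonded to O2. Right-hand side of each: a ketone, with the methyl group and the varied ring on C3, plus cyclobutanol, with H3 and a hydroxyl group on C1.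

The bond changes are the same in both reactions. New bonds: H3-C1 and H8-O2. Gone: H3-C3 and O8-H8. C3-O8 rises to a double bond. C1-O2 drops to a single bond.

Place of the varied group: a ring carbon bonds it straight to C3 on both sides, so it stands on an atom whose bonds change, the alcohol carbon on the left and the carbonyl carbon on the right. In the pentafluorophenyl member, all five other carbons of the six-membered ring carry fluorine. In the 3-furyl member, the ring has five atoms, and its oxygen lies two bonds from that ring carbon. C1 and O2 belong to the other molecule on the left, and on the right the varied group is absent from cyclobutanol, the same product in both members.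

Two reaction energies within 1.0 kcal/mol of each other are too close to call; otherwise the more negative one is named as the lower; right-hand side less left-hand side, taken between the separate, relaxed molecules of the two sides: that is either member's reaction energy; the four numbers rest on the structures optimised at B3LYP-D3(BJ)/def2-SVP; neither the kind of energy nor the medium changes: each number is an electronic reaction energy in the gas phase.

At B3LYP-D3(BJ)/def2-SVP the reaction energy of the pentafluorophenyl member is 4.4 kcal/mol and that of the 3-furyl member -2.6 kcal/mol, so that the 3-furyl member lies 7.0 kcal/mol lower.

The pentafluorophenyl member's reaction energy at B3LYP-D3(BJ)/def2-TZVP amounts to 4.9 kcal/mol, the 3-furyl member's to -2.6 kcal/mol; the 3-furyl member's reaction energy is the lower of the two, by 7.5 kcal/mol.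

The difference, the 3-furyl member's reaction energy less the pentafluorophenyl member's, is itself a reaction energy: that of a formal exchange, the 3-furyl member's reaction run forwards and the pentafluorophenyl member's run backwards.

The step from B3LYP-D3(BJ)/def2-SVP to B3LYP-D3(BJ)/def2-TZVP changes the reaction energy of the pentafluorophenyl member by +0.5 kcal/mol and that of the 3-furyl member by 0.0 kcal/mol; the difference was -7.0 kcal/mol and becomes -7.5 kcal/mol: a change of 0.5 kcal/mol.

From 234 reactions of this class 257 pairs were formed and counted: the median shift of a reaction energy is 1.0 kcal/mol in size, the median change of a difference 0.4 kcal/mol; eight in ten differences change by 0.9 kcal/mol or less; ranking is possible at B3LYP-D3(BJ)/def2-SVP for 164 pairs: at B3LYP-D3(BJ)/def2-TZVP the ranking comes out the same in 151, opposite in none, too close to call in 13; this pair was itself counted for the class.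

For one more pair from the class, no correction is applied: the difference at B3LYP-D3(BJ)/def2-SVP is taken over at B3LYP-D3(BJ)/def2-TZVP, and eight times out of ten that misses by 0.9 kcal/mol or less; the lower member stays the lower in 151 of 164 pairs that can be ranked; for a single reaction energy the median shift is 1.0 kcal/mol: at least twice a difference's 0.4 kcal/mol; the accuracy of either level is not what these counts test.

Carried over unchanged, this pair's difference would be off by 0.5 kcal/mol, within the 0.9 kcal/mol allowed; the ranking is the same both times: the 3-furyl member lies lower at B3LYP-D3(BJ)/def2-SVP and at B3LYP-D3(BJ)/def2-TZVP.

How often such an estimate holds was counted on some computed cases of the class; for further cases it may hold less often.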